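Start with the structures, and look at them as the forecaster did: `C(c1cc2c([nH]c([C@@H]([N:3](C)CCC[CH2:6][Br:1])CC(N)=O)n2)cc1)(C)(C)C>>c12nc([C@H](CC(N)=O)[N+:3]3([CH2:6]CCC3)C)[nH]c2ccc(C(C)(C)C)c1.[Br-:1]`. In kind, the step is a displacement of bromide by an amine of the same chain, which closes a ring.

The forecaster reasoned that a neutral molecule turning into a separated cation and anion would have to pay for real charge separation in its barrier. What would soften that bill? The forecaster judged bromide a good leaving group and the tertiary amine a fairly strong nucleophile. It reasoned that the tether would remove the cost of approach, and that a ring of five would be a favourable size.

What about the ring hydrogen of the benzimidazole and the amide group: could they help the departing bromide? The forecaster expected only modest help, since any such contact should partly exist in the reactant too. The forecaster expected the benzimidazole on the carbon next to N3 to reduce the nucleophilicity of that nitrogen slightly. From all this the forecaster inferred a single figure for the barrier.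

And how should the transition state look? The forecaster argued that such costly charge separation should make it late. It expected C6-Br1 to be stretched well beyond its normal length. The forecaster expected a fairly short N3-C6 as well, and it reasoned that the ring constraint would favour a compact forming bond.

Now you can turn to the calculation. Both geometries and energies were taken from the neural network potential OrbMol v2. Counting starts at the minimum on the reactant side, in gas-phase electronic energy, where nothing else is named.

How high is the step? The calculation finds a barrier of 25.8 kcal/mol, and the blind forecast of 25.0 kcal/mol for the barrier lies 0.8 kcal/mol under the calculated value. For the step as a whole, you get a -7.7 kcal/mol reaction energy between the minima at either end, where the products lie together as an ion pair. The path began from a single initial conformer.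

What does the bonding look like at the top? Bond orders are Wiberg's, computed with GFN2-xTB. The computed structure has C6-Br1 with a bond order of 0.58 at the saddle, next to N3-C6 with a bond order of 0.30. By these bond orders, the transition state comes earlier than the forecaster expected.

Now the lengths, and take the breaking bond for a moment. You begin with C6-Br1 measuring 1.97 Å at the start of the path. Turning to the saddle point, you read C6-Br1 at 2.45 Å at the saddle, and the guess of 2.50 Å for C6-Br1 is 0.05 Å longer than the calculated value.

And the forming bond? The optimised product has N3-C6 of length 1.53 Å at the end of the path. The saddle point shows N3-C6 of length 2.09 Å at the saddle point, and the guess of 2.02 Å for N3-C6 is 0.07 Å shorter than the calculated value. The potential approximates ωB97M-V with def2-TZVPD.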